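`C[C@@H]1[C@@H](CO)[C@:3]2(C)[N:2]=[CH:8][C@H:5]1[N:7]=[N:1]2`

A methyl group sits on C3 and a hydrogen on C5 in the bicycle of `C[C@@H]1[C@@H](CO)[C@:3]2(C)[N:2]=[CH:8][C@H:5]1[N:7]=[N:1]2>>C[C@@H]1[C@@H](CO)[C:3](C)=[N:2][CH:8]=[CH:5]1.[N:7]#[N:1]`. The ring carbon next to C3 bears a hydroxymethyl group, and the ring carbon next to C5 bears a methyl group. C3 is also bonded to N1 and N2, while C5 is also bonded to N7 and C8. A double bond joins N1 to N7, and another joins N2 to C8. C3-N1 and N7-C5 break, and N1 and N7 leave as dinitrogen. C3-N2 rises to a double bond, C5-C8 rises to a double bond, and C8-N2 drops to a single bond. The step drawn here, read from left to right, is a retro-Diels-Alder loss of dinitrogen from the bicyclic adduct of an azine and an alkene.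

From the structures one would expect the products to lie beneath the reactant. The forecaster reasoned that the triple bond of dinitrogen would outweigh the two carbon-nitrogen single bonds lost. It expected the bicyclic skeleton to relax into a single conjugated ring, and that relief should add to the driving force. The forecaster argued that the forming triple bond would also stabilise the transition state and ease the barrier. It reasoned that the quaternary C3 would take on the developing double bond readily.

Energies are given in electronic energy at ωB97M-V/def2-TZVP//B3LYP-D3(BJ)/def2-SVP in the gas phase, unless something else is named, and a barrier is counted from the reactant at its lowest located minimum. The calculation places the saddle point at a 12.8 kcal/mol barrier in electronic energy above the reactant at its lowest located minimum at ωB97M-V/def2-TZVP//B3LYP-D3(BJ)/def2-SVP in the gas phase. On the height of the barrier, the blind forecast of 22.0 kcal/mol for the barrier in electronic energy above the reactant at its lowest located minimum at ωB97M-V/def2-TZVP//B3LYP-D3(BJ)/def2-SVP in the gas phase was 9.2 kcal/mol too high.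

Zero-point energy comes first, with a 10.7 kcal/mol barrier in electronic energy with zero-point energy above the reactant at its lowest located minimum at ωB97M-V/def2-TZVP//B3LYP-D3(BJ)/def2-SVP in the gas phase. Enthalpy comes next, at an 11.1 kcal/mol barrier in enthalpy above the reactant at its lowest located minimum at ωB97M-V/def2-TZVP//B3LYP-D3(BJ)/def2-SVP in the gas phase. The step to free energy brings a 10.2 kcal/mol barrier in free energy (low modes after Grimme, 1 atm) above the reactant at its lowest located minimum at ωB97M-V/def2-TZVP//B3LYP-D3(BJ)/def2-SVP in the gas phase. The standard state of a free energy for dissolved molecules is the fixed reference concentration to which that free energy refers. On that footing comes a 10.2 kcal/mol barrier in free energy (low modes after Grimme, 1 M) above the reactant at its lowest located minimum at ωB97M-V/def2-TZVP//B3LYP-D3(BJ)/def2-SVP in the gas phase.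

The same geometries can be taken through other levels. With the saddle point and the minima on both sides kept as optimised at B3LYP-D3(BJ)/def2-SVP, the barrier in electronic energy above the reactant at its lowest located minimum in the gas phase comes to 10.5 kcal/mol at B3LYP-D3(BJ)/def2-SVP, 10.0 kcal/mol at B3LYP-D3(BJ)/6-31G(d), 11.4 kcal/mol at M06-2X/def2-TZVP, 14.2 kcal/mol at PBE0-D3(BJ)/def2-SVP and 12.8 kcal/mol at ωB97M-V/def2-TZVP.

Continuum solvent comes last. Going from the gas phase to the SMD (solvation model based on density) continuum model of acetonitrile at B3LYP-D3(BJ)/def2-SVP, in electronic energy, moves the barrier, counted from the reactant at its lowest located minimum, by 0.7 kcal/mol, which counts as about the same. Going from the gas phase to the SMD (solvation model based on density) continuum model of toluene at B3LYP-D3(BJ)/def2-SVP, in electronic energy, moves the barrier, counted from the reactant at its lowest located minimum, by 0.6 kcal/mol, which counts as about the same.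

The path ends with a reaction energy of -32.8 kcal/mol in electronic energy between the minima at the two ends of the path at ωB97M-V/def2-TZVP//B3LYP-D3(BJ)/def2-SVP in the gas phase. The blind forecast of -45.0 kcal/mol for the reaction energy in electronic energy between the separate, relaxed molecules of the two sides at ωB97M-V/def2-TZVP//B3LYP-D3(BJ)/def2-SVP in the gas phase was 12.2 kcal/mol too low.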